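`C/[N:9]=[N+:5](\C)[N-:6]C(=O)C(F)(F)F.C[CH:8]=[CH2:7]`

The question is what replacing the trifluoroacetyl group on N6 by a propyl group does to the barrier and the transition state of this ring closure.

The one change is the group on N6: trifluoroacetyl in one member, propyl in the other. The trifluoroacetyl member reacts as `C/[N:9]=[N+:5](\C)[N-:6]C(=O)C(F)(F)F.C[CH:8]=[CH2:7]>>C[N:9]1[N:5](C)[N:6](C(=O)C(F)(F)F)[CH2:7][C@@H:8]1C`, and the propyl member brings the dipole `CCC[N-:6]/[N+:5](C)=[N:9]/C` to the same alkene, `[CH2:7]=[CH:8]C`. The methyl groups on N5 and N9 stay as they are. N9-C8 and N6-C7 are the two new bonds, and they close a ring of five atoms: N9, N5, N6, C7 and C8. C8-C7 drops to a single bond, and N9-N5 drops to a single bond. The changed group sits directly on a reacting atom: N6 is one end of the new bond N6-C7.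

Three questions are open. How high is the barrier in each member? How far has each new bond come at the transition state? What charge sits on the atoms that meet?

Throughout, the level is ωB97M-V/def2-TZVP//B3LYP-D3(BJ)/def2-SVP in the gas phase, the energies are given in electronic energy and a barrier is counted from the separated molecules, unless something else is named. In the calculation, going from the trifluoroacetyl member to the propyl member raises the barrier in electronic energy above the separated molecules at ωB97M-V/def2-TZVP//B3LYP-D3(BJ)/def2-SVP in the gas phase by 7.9 kcal/mol, from 10.8 kcal/mol to 18.7 kcal/mol.

For what comes now, bond orders are Wiberg bond orders in the IAO basis and charges are IAO charges, at B3LYP-D3(BJ)/def2-SVP. Which of the two new bonds has come further, N6-C7 at the changed atom or N9-C8 opposite it? N9-C8 at the transition state of the trifluoroacetyl member, 2.12 Å, is shorter than N6-C7, 2.16 Å, and N9-C8 and N6-C7 are about equally far along at the transition state of the trifluoroacetyl member. N9-C8 at the transition state of the propyl member, 2.12 Å, and N6-C7, 2.15 Å, are about the same, and at the transition state of the propyl member, N6-C7 and N9-C8 are about equally far along. Across the pair, the two members are about the same in the N9-C8 distance, the N6-C7 distance, the charge on N6 and the charge on C8, all at the transition state.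

Where on the path does each transition state stand? The transition state of the trifluoroacetyl member is early, and the transition state of the propyl member is central. And where does the step end? The reaction energy in electronic energy between the separate, relaxed molecules of the two sides at ωB97M-V/def2-TZVP//B3LYP-D3(BJ)/def2-SVP in the gas phase for the trifluoroacetyl member, -45.6 kcal/mol, is lower than that for the propyl member, -35.7 kcal/mol.

The charges remain. What charge sits on C7, the alkene carbon that meets N6? The charge on C7 at the transition state of the trifluoroacetyl member, -0.26 e, is more positive than that at the transition state of the propyl member, -0.29 e. The dipole end N9 meets C8, and the computed structures give the charge on N9 at the transition state of the propyl member, -0.26 e, is more negative than that at the transition state of the trifluoroacetyl member, -0.21 e. Does the charge on N9 go along with the barrier here?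

In this pair the lower barrier in electronic energy above the separated molecules at ωB97M-V/def2-TZVP//B3LYP-D3(BJ)/def2-SVP in the gas phase goes with the less negative charge on N9 at the transition state.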